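`O=S(=O)(c1ccccc1)[CH:3]=[N+:5]=[N-:6].CS[CH:1]=[CH2:2]`

Question: how high is the barrier of the step below at the level that located its saddle point, and how far does that number differ from level to level?

C3 carries the phenylsulfonyl group and one hydrogen, and it is double-bonded to N5, which bears the formal positive charge; N6, at the end of that chain, bears the formal negative charge. In the other molecule, C1 carries a methylthio group and one hydrogen, and C2 is a methylene end. The step as drawn is `O=S(=O)(c1ccccc1)[CH:3]=[N+:5]=[N-:6].CS[CH:1]=[CH2:2]>>CS[C@H:1]1[C@@H:3](S(=O)(=O)c2ccccc2)[N:5]=[N:6][CH2:2]1`. As drawn, from left to right, this step is a 1,3-dipolar cycloaddition of a diazo compound to an alkene. Two bonds form, C3-C1 and N6-C2. C1-C2 drops to a single bond, and C3-N5 drops to a single bond. The product holds C1, C2, N6, N5 and C3 in a five-membered ring. C3 and C1 are neighbours in that ring, so the sulfonyl and methylthio groups stand on adjacent ring carbons.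

The saddle point and the minima on both sides were optimised at B3LYP-D3(BJ)/def2-SVP in gas phase, and every other level is a single point on those structures. How high is the barrier at the geometry's own level, what is the reaction energy there, and what does each other level give for these same structures? The level is B3LYP-D3(BJ)/def2-SVP in the gas phase and the energies are given in electronic energy, unless something else is named; a barrier is counted from the separated molecules. The calculation finds a 15.7 kcal/mol barrier in electronic energy above the separated molecules at B3LYP-D3(BJ)/def2-SVP in the gas phase. For the two sides of the step there is a -33.6 kcal/mol reaction energy in electronic energy between the separate, relaxed molecules of the two sides at B3LYP-D3(BJ)/def2-SVP in the gas phase.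

Start with B3LYP/def2-SVP, which shares its basis set with the geometry's own level. The step then has a 27.0 kcal/mol barrier in electronic energy above the separated molecules at B3LYP/def2-SVP//B3LYP-D3(BJ)/def2-SVP in the gas phase. Its two sides are separated by a -23.4 kcal/mol reaction energy in electronic energy between the separate, relaxed molecules of the two sides at B3LYP/def2-SVP//B3LYP-D3(BJ)/def2-SVP in the gas phase. As for the shift, going from B3LYP-D3(BJ)/def2-SVP to B3LYP/def2-SVP//B3LYP-D3(BJ)/def2-SVP, in electronic energy in the gas phase, raises the barrier, counted from the separated molecules, by 11.3 kcal/mol.

Then comes ωB97X-D/def2-SVP, again on that basis set. For the saddle point this gives a 21.5 kcal/mol barrier in electronic energy above the separated molecules at ωB97X-D/def2-SVP//B3LYP-D3(BJ)/def2-SVP in the gas phase. The step's energy balance is a -38.0 kcal/mol reaction energy in electronic energy between the separate, relaxed molecules of the two sides at ωB97X-D/def2-SVP//B3LYP-D3(BJ)/def2-SVP in the gas phase. Here, going from B3LYP-D3(BJ)/def2-SVP to ωB97X-D/def2-SVP//B3LYP-D3(BJ)/def2-SVP, in electronic energy in the gas phase, raises the barrier, counted from the separated molecules, by 5.8 kcal/mol.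

The basis set changes with ωB97X-D/def2-TZVP. The same structures now carry a 26.3 kcal/mol barrier in electronic energy above the separated molecules at ωB97X-D/def2-TZVP//B3LYP-D3(BJ)/def2-SVP in the gas phase. The two sides stand at a -29.9 kcal/mol reaction energy in electronic energy between the separate, relaxed molecules of the two sides at ωB97X-D/def2-TZVP//B3LYP-D3(BJ)/def2-SVP in the gas phase. For this pair of levels, going from B3LYP-D3(BJ)/def2-SVP to ωB97X-D/def2-TZVP//B3LYP-D3(BJ)/def2-SVP, in electronic energy in the gas phase, raises the barrier, counted from the separated molecules, by 10.6 kcal/mol.

On that same basis set stands ωB97M-V/def2-TZVP. Its result for the saddle point is a 23.9 kcal/mol barrier in electronic energy above the separated molecules at ωB97M-V/def2-TZVP//B3LYP-D3(BJ)/def2-SVP in the gas phase. For the whole step it gives a -34.3 kcal/mol reaction energy in electronic energy between the separate, relaxed molecules of the two sides at ωB97M-V/def2-TZVP//B3LYP-D3(BJ)/def2-SVP in the gas phase. The shift reads as a clause of its own: going from B3LYP-D3(BJ)/def2-SVP to ωB97M-V/def2-TZVP//B3LYP-D3(BJ)/def2-SVP, in electronic energy in the gas phase, raises the barrier, counted from the separated molecules, by 8.2 kcal/mol.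

There remains M06-2X/6-311+G(d,p), with a basis set of its own. The step here has a 20.7 kcal/mol barrier in electronic energy above the separated molecules at M06-2X/6-311+G(d,p)//B3LYP-D3(BJ)/def2-SVP in the gas phase. Between its two sides lies a -36.7 kcal/mol reaction energy in electronic energy between the separate, relaxed molecules of the two sides at M06-2X/6-311+G(d,p)//B3LYP-D3(BJ)/def2-SVP in the gas phase. Finally, going from B3LYP-D3(BJ)/def2-SVP to M06-2X/6-311+G(d,p)//B3LYP-D3(BJ)/def2-SVP, in electronic energy in the gas phase, raises the barrier, counted from the separated molecules, by 5.0 kcal/mol.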